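I look at the step as drawn: `C1CN(CCN1C)c1c(N2CCN(C)CC2)nc2c(c(N)c[c:9]([Cl:5])c2)n1.[c:4]1([O-:8])ccccc1>>c1c2c(c(c[c:9]1[O:8][c:4]1ccccc1)N)nc(N1CCN(C)CC1)c(n2)N1CCN(C)CC1.[Cl-:5]`.

The forecaster judged that no strong acceptor stood next to the reacting carbon. The forecaster thought that the ring nitrogens would give some activation. It reasoned that charge at the sites ortho and para to C9 could leak into the pyrazine ring. It judged this weaker than activation at a carbon of that ring itself. The forecaster argued that the two piperazinyl groups would enrich that ring and reduce its capacity to accept charge. The forecaster reasoned that the amino group would add only a mild overall donation. The chlorine was thought to help only modestly. Phenoxide was thought to be a soft, delocalised and relatively weak nucleophile. The forecaster expected contact between the oxygen and ring or amino hydrogens to stabilise the reactants. That stabilisation would be partly given up at the transition state, which should raise the barrier. The forecaster reasoned that a poorly activated ring would give a transition state fairly advanced in both bonds. It expected C9-O8 to be short of a contact but longer than the final bond. It expected C9-Cl5 to be stretched beyond its normal length and not yet broken.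

I set that reasoning down and turn to the calculation.

The change drawn is an attack of an anion at a halogen-bearing aromatic carbon.

A neural network potential named OrbMol v2 gave the energies and coordinates.

I fix the terms: gas-phase electronic energy is meant, counted from the complex of both partners.

Next comes the balance of the step. This step has a -17.7 kcal/mol reaction energy between the minima at either end, with the products together as one complex.

How high is the climb? The climb comes out as a 35.1 kcal/mol barrier. The blind forecast of 27.0 kcal/mol for the barrier lies 8.1 kcal/mol under the calculated value. The start is one located arrangement of the partners, in one conformer, which need not be the lowest.

Now the bonds. Wiberg bond orders and charges were taken from GFN2-xTB.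

I take C9-O8, the new bond. The product shows C9-O8 measuring 1.38 Å at the path's product end. The saddle point shows a C9-O8 bond order of 0.50 at the transition state and a C9-O8 distance of 1.77 Å in the transition state. The guess of 1.80 Å for C9-O8 is 0.03 Å longer than the calculated value.

I note C4-O8 here, with a C4-O8 bond order of 1.18. What about the two partners? The phenoxide has given up electron density at the saddle point, and the substrate has taken up electron density at the saddle point.

Then C9-Cl5, the bond that breaks. The reactant shows C9-Cl5 measuring 1.75 Å at the start of the path. The saddle point shows a C9-Cl5 bond order of 0.87 at the transition state and a C9-Cl5 distance of 1.81 Å in the transition state. The guess of 2.15 Å for C9-Cl5 is 0.34 Å longer than the calculated value. The potential was fitted to ωB97M-V in def2-TZVPD. A fit to DFT on steps of this kind lowered the energy of the saddle point by three tenths of a kcal/mol.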